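The two reactions as drawn are `FC(F)(F)O[C@H:9]1[CH2:6][C:2](c2ccccc2)=[N:7]1>>FC(F)(F)O/[CH:9]=[N:7]/[C:2](c1ccccc1)=[CH2:6]` for the trifluoromethoxy member and `CC(C)O[C@H:9]1[CH2:6][C:2](c2ccccc2)=[N:7]1>>CC(C)O/[CH:9]=[N:7]/[C:2](c1ccccc1)=[CH2:6]` for the isopropoxy member. Taken from left to right as drawn, the one reaction is a four-electron ring opening of a 1-azetine and so is the other.

Common to both members is the set of four atoms that carries the change: C2, C6, N7 and C9. The left-hand side of each reaction is a four-membered ring of three carbons and one nitrogen. Within that ring, C2 bears a phenyl group and is double-bonded to N7, C6 is a methylene carbon lying between C2 and C9, and C9 bears one hydrogen and is a stereocentre. The right-hand side of each reaction is an open chain with no ring left among these atoms, and its atoms run in the sequence C6, C2, N7, C9. The bond changes are identical in the two members. C6-C9 breaks, and C6 and C9 become the two ends of the chain. C6-C2 rises to a double bond. N7-C9 rises to a double bond. C2-N7 drops to a single bond. No bond forms between atoms that were unbonded on the left-hand side.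

The one group that is changed is the group on C9: trifluoromethoxy in the trifluoromethoxy member, isopropoxy in the isopropoxy member. Its oxygen is bonded directly to C9 on both sides, so the group stands on an atom whose bonds change. On the left-hand side that atom is a ring carbon, and on the right-hand side it is the chain end next to N7.

Right-hand side less left-hand side, taken between the reactant and the product, each at its lowest located minimum: that is either member's reaction energy; a difference of 1.0 kcal/mol or less is too close to call; above that, the lower reaction energy is the more negative or less positive one; the structures of reactants and products were optimised once, in the gas phase, and both media use them; what is compared throughout is the electronic reaction energy at B3LYP-D3(BJ)/def2-SVP. In the gas phase the trifluoromethoxy member shows a reaction energy of -6.8 kcal/mol, the isopropoxy member one of -13.7 kcal/mol; the isopropoxy member's reaction energy is the lower of the two, by 6.9 kcal/mol. The reaction energies in a conductor-like polarizable continuum model of acetonitrile are -4.9 kcal/mol (the trifluoromethoxy member) and -12.9 kcal/mol (the isopropoxy member): the isopropoxy member is lower in reaction energy by 8.0 kcal/mol. The isopropoxy member's reaction energy less the trifluoromethoxy member's equals the energy of an exchange on paper, in which the isopropoxy member's reaction runs forwards and the trifluoromethoxy member's backwards. Putting the conductor-like model of acetonitrile in place of the gas phase shifts the trifluoromethoxy member's reaction energy by +1.9 kcal/mol and the isopropoxy member's by +0.8 kcal/mol; with its sign, the difference is -6.9 kcal/mol before and -8.0 kcal/mol after the change, 1.1 kcal/mol apart. The count for this class covers 313 pairs built from 264 reactions: the median shift of a reaction energy is 0.9 kcal/mol in size, the median change of a difference 0.4 kcal/mol; eight in ten differences change by 0.8 kcal/mol or less; 232 pairs can be ranked in the gas phase, and in the conductor-like model of acetonitrile the ranking is unchanged in 218, reversed in none and lost, as too close, in 14; this pair was itself counted. Looking ahead to the next pair of this class, the difference in the conductor-like model of acetonitrile can be put equal to the one in the gas phase, a rule that is off by 0.8 kcal/mol or less eight times out of ten; the ranking is kept in 218 of 232 ranked pairs; for a single reaction energy the median shift is 0.9 kcal/mol, two times the difference's 0.4 kcal/mol or more; the 0.8 kcal/mol reflects how the differences scatter, not how accurate the continuum model is. For this pair the rule is off by 1.1 kcal/mol, a miss outside the 0.8 kcal/mol that covers eight pairs in ten; the isopropoxy member stays the lower member, in the gas phase and in the conductor-like model of acetonitrile.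

How often such an estimate holds was counted on some computed cases of the class; for further cases it may hold less often.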